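`CC[C:3]#[N+:8][CH2-:6].COC[C:2]#[CH:1]`

Question: how high is the barrier of the step below, and what becomes of that number from one level of theory to the next?

On the left, an ethyl group sits on C3, and C3 is triply bonded to N8. N8 carries a formal positive charge and is bonded to the methylene end C6, which carries a formal negative charge. In the partner, C1 is the terminal alkyne carbon with its hydrogen, and C2 bears the methoxymethyl group. The labelled reaction is `CC[C:3]#[N+:8][CH2-:6].COC[C:2]#[CH:1]>>CC[C:3]1=[N:8][CH2:6][C:2](COC)=[CH:1]1`. As drawn, from left to right, this step is a 1,3-dipolar cycloaddition of a nitrile ylide to an alkyne. Two bonds form, C3-C1 and C6-C2, so the carbon with the ethyl group joins the alkyne carbon with the hydrogen, and the methylene end joins the carbon with the methoxymethyl group. The triple bond C1-C2 is drawn as a double bond in the product, and the carbon-nitrogen triple bond is drawn double there too. The product holds a five-membered ring of C3, N8, C6, C2 and C1.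

The saddle point and the minima on both sides were optimised at B3LYP-D3(BJ)/def2-SVP; each other level is a single point on those geometries. Three questions are open. What does the dispersion term do to the barrier? What does going to each other level do to it? And how high is the barrier at each level? Throughout, energies are given in electronic energy at B3LYP-D3(BJ)/def2-SVP in the gas phase and a barrier is counted from the separated molecules, unless something else is named.

Take the dispersion term. At B3LYP-D3(BJ)/def2-SVP, in electronic energy, the D3(BJ) dispersion term lowers the barrier, counted from the separated molecules, by 5.1 kcal/mol. Next, a second functional with a second basis set. Set against B3LYP-D3(BJ)/def2-SVP, M06-2X/6-31G(d)//B3LYP-D3(BJ)/def2-SVP moves the barrier, counted from the separated molecules, by 0.7 kcal/mol: the two values count as about the same; both barriers are in electronic energy in the gas phase. A third functional with a third basis set is the remaining change. Set against B3LYP-D3(BJ)/def2-SVP, ωB97X-D/6-311+G(d,p)//B3LYP-D3(BJ)/def2-SVP raises the barrier, counted from the separated molecules, by 2.9 kcal/mol; both barriers are in electronic energy in the gas phase.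

Now the barriers themselves, in the same order. The optimised saddle point stands at a 3.7 kcal/mol barrier in electronic energy above the separated molecules at B3LYP-D3(BJ)/def2-SVP in the gas phase. Next in line comes an 8.8 kcal/mol barrier in electronic energy above the separated molecules at B3LYP/def2-SVP//B3LYP-D3(BJ)/def2-SVP in the gas phase. The second single point gives a 4.4 kcal/mol barrier in electronic energy above the separated molecules at M06-2X/6-31G(d)//B3LYP-D3(BJ)/def2-SVP in the gas phase. The third gives a 6.6 kcal/mol barrier in electronic energy above the separated molecules at ωB97X-D/6-311+G(d,p)//B3LYP-D3(BJ)/def2-SVP in the gas phase.

What remains is the other end of the path: the ring against the two open-chain molecules, taken level by level in the same order. The optimised minima give a -94.8 kcal/mol reaction energy in electronic energy between the separate, relaxed molecules of the two sides at B3LYP-D3(BJ)/def2-SVP in the gas phase. Next in line comes a -88.7 kcal/mol reaction energy in electronic energy between the separate, relaxed molecules of the two sides at B3LYP/def2-SVP//B3LYP-D3(BJ)/def2-SVP in the gas phase. The second single point gives a -101.2 kcal/mol reaction energy in electronic energy between the separate, relaxed molecules of the two sides at M06-2X/6-31G(d)//B3LYP-D3(BJ)/def2-SVP in the gas phase. The third gives a -98.4 kcal/mol reaction energy in electronic energy between the separate, relaxed molecules of the two sides at ωB97X-D/6-311+G(d,p)//B3LYP-D3(BJ)/def2-SVP in the gas phase.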